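The part that moves, in every drawing below, is one single bond between two aromatic rings, and the rings spin about that bond as an axis. Each shows a turn about the bond that joins two aromatic rings, by way of the flat form. Where do the structures and energies come from? Both geometries and energies were obtained with OrbMol v2 (a neural network potential). You can read a great deal off each drawing before any figure appears, and that is where you start.

Take `c1c(-c2[n:3][n:1]([c:7]3[O:8]S(=O)(=O)CCc32)-[c:5]2[cH:4]ccc[c:2]2Cl)ccc(c1)Cl`, molecule A. Its axis, N1-C5, joins a five-membered ring with two adjacent nitrogens to a benzene ring, and a second benzene ring, with a chlorine on it, hangs on the carbon bonded to N3. What sits beside the axis? Of the four atoms beside the axis of molecule A, N3 is bare, C7 belongs to a fused ring, C4 bears a hydrogen and C2 bears a chlorine. That fused ring has six members and holds a sulfur bonded to O8, and O8 is bonded to C7. Now spin the rings in your mind. In the flat form of molecule A C7 lines up with C4, and N3 with C2. Where C7 of molecule A passes C4, O8···H4 closes to 2.06 Å at the top. The twist of one ring against the other of molecule A moves from about 60° through 0° at the top to about 70°.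

Next comes `COc1c2[nH]cc(-c3[cH:10][c:16](-[c:14]4[c:13](c(Cl)cc[cH:9]4)[Cl:15])[c:12](C#N)c(n3)N)c2cc(OC)c1OC`, molecule B. Here the axis joins a pyridine ring to a benzene ring, and the pyridine ring also carries an amino group and an indole with three methoxy groups. Around C14-C16 of molecule B, C13 bears a chlorine, C9 bears a hydrogen, C12 bears a cyano group and C10 bears a hydrogen. A second chlorine sits on the ring carbon bonded to C13, further round from the axis. Which atoms meet as the rings pass? At the top C13 of molecule B faces C10 and C9 faces C12. On the edge where C13 of molecule B faces C10, the closest contact at the top is Cl15···H10 at 2.21 Å. At the outset the twist about C14-C16 of molecule B is about 65°, at the top 0°, at the finish about 65°.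

Last, look at `S([C:18]([c:24]1co[n:23][c:20]1-[c:17]1[c:19](n(C)n(-c2ccccc2)[c:22]1=O)[CH3:21])=O)C#N`, molecule C. Both rings on this axis are five-membered: C17 sits in a ring with two adjacent nitrogens, one bearing a methyl group and the other a phenyl group, and C20 sits in a ring where N23 is bonded to an oxygen. Next to the axis of molecule C, C24 bears an acyl carbon, N23 is bare, C19 bears a methyl group and C22 bears a carbonyl oxygen. That acyl carbon, C18, carries a doubly bonded oxygen and a sulfur, and the sulfur bears a cyano group. At the top C19 of molecule C faces N23 and C22 faces C24. Where C19 of molecule C passes N23, the nearest approach is H21···N23 at 2.34 Å. The twist of one ring against the other of molecule C reads 1° at the top, against about 35° at the outset and about 40° at the finish. Does anything else join in? A turn about C24-C18 of molecule C comes with the motion.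

Now set the three side by side and read the ring sizes on each axis: five-membered against six-membered in molecule A, six-membered against six-membered in molecule B, five-membered against five-membered in molecule C. The molecules differ in more than the groups beside the axis. You have read the drawings, and one question remains: how do the barriers rank? The potential was built to copy ωB97M-V in def2-TZVPD. Now for the figures. Barriers count from the starting minimum, as gas-phase electronic energy. The computation shows a saddle point 8.6 kcal/mol above the start for molecule A and a barrier of 14.3 kcal/mol for molecule B. Beside them stands a barrier of 3.4 kcal/mol for molecule C. Each barrier comes from one starting conformer only. Compare the finish with the outset as well. The end minus the start of molecule A is 0.5 kcal/mol, too little to call one the lower. End minus start of molecule B comes to 0.2 kcal/mol, and the two count as level. End minus start of molecule C comes to 0.6 kcal/mol, and the two count as level. Each molecule has a single located saddle point here, and more may exist. Your question now has its answer. From the lowest barrier to the highest the order is molecule C, molecule A, molecule B.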